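To get from left to right in `[CH3:7][OH:8].COc1cccc([C:1](C(F)F)=[O:6])c1>>[CH2:7]=[O:8].COc1cccc([C@H:1](C(F)F)[OH:6])c1`, H7-C1 and H8-O6 have to form, and H7-C7 and O8-H8 have to break. As drawn, from left to right, this step is an uncatalysed transfer of two hydrogens from an alcohol to a carbonyl group.

The alcohol is methanol, `[CH3:7][OH:8]`. Its carbon, C7, carries three hydrogens, H7 among them, and its remaining bond goes to O8. O8 carries H8. The two hydrogens that have to leave therefore stand on neighbouring atoms.

The carbonyl partner is the ketone `COc1cccc([C:1](=[O:6])C(F)F)c1`. Its carbonyl carbon, C1, bears no hydrogen: beside the double bond to O6 it carries a difluoromethyl group and a benzene ring. O6 is bonded to C1 alone. The two fluorines stand on the carbon next to C1, and that carbon has one hydrogen of its own, which stays where it is. The benzene ring holds a methoxy group meta to C1. Neither of these groups has a bond that changes in this step. The two hydrogens arrive on neighbouring atoms as well: H7 on the carbon, H8 on the oxygen.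

C7-O8 rises to a double bond, and C1-O6 drops to a single bond. Methanol ends up as formaldehyde, `[CH2:7]=[O:8]`, with two hydrogens on C7 and none on O8. The ketone ends up as the alcohol `COc1cccc([C@@H:1]([OH:6])C(F)F)c1`, in which C1 bears the former H7 and O6 bears the former H8. With four different groups on it, C1 is now a stereocentre, and the product is drawn as one enantiomer.

Geometries from B3LYP-D3(BJ)/def2-SVP; on them electronic energies in the gas phase, barriers from the separated molecules. Between B3LYP-D3(BJ)/def2-SVP and ωB97M-V/def2-TZVP this step's barrier moves by +9.1 kcal/mol: from 22.2 kcal/mol to 31.3 kcal/mol. Among the 51 steps of its class computed alike the median move is +9.0 kcal/mol; between +8.6 kcal/mol and +10.0 kcal/mol lie eight of ten: this step lies inside that span. In eight of ten or more of these steps the class's median, added to the barrier at B3LYP-D3(BJ)/def2-SVP, gave the barrier at ωB97M-V/def2-TZVP to within 1.0 kcal/mol: on a next step of the class computed alike allow for that much. For this step too the sum came within the allowance: 31.2 kcal/mol, 0.1 kcal/mol from its barrier at ωB97M-V/def2-TZVP; with nothing added the two barriers lie 9.1 kcal/mol apart; this step is one of the 51 steps counted.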